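In `C[c:5]1[n:10][n:3][cH:8][n:4][n:2]1.OC[C:6]#[CH:1]>>C[C@@:5]12[N:10]=[N:3][C@@H:8]([N:4]=[N:2]1)[C:6](CO)=[CH:1]2`, two bonds have to be made, C5-C1 and C8-C6, and no bond has to be broken. The step drawn here, read from left to right, is a Diels-Alder reaction of an azine with an alkyne. The azine is a six-membered ring of four nitrogen atoms and two carbon atoms. Its carbons are C5, which carries a methyl group, and C8, which carries a hydrogen; they stand opposite each other in the ring. C5 is bonded to N10 and N2, C8 to N3 and N4, and the nitrogens are paired as N10-N3 and N2-N4. The alkyne is a chain of three carbons. Its triple bond is C1-C6: C1 is the terminal carbon and carries a hydrogen, and C6 carries a hydroxymethyl group. The product is one bicyclic molecule that holds both partners. C5 and C8 are its two bridgehead atoms, joined by three bridges of two atoms each: N10-N3, N2-N4 and C1-C6. In this product C5-N10, C5-N2, N3-C8 and N4-C8 each drop to a single bond. N10-N3 and N2-N4 each rise to a double bond, and C1-C6 drops to a double bond. One set of geometries, optimised at B3LYP-D3(BJ)/def2-SVP, serves both levels; by reaction energy is meant the difference between the separate, relaxed molecules of the two sides; the comparison is of electronic energies in the gas phase. At B3LYP/def2-SVP this step's reaction energy is -34.8 kcal/mol; at B3LYP-D3(BJ)/def2-SVP it is -42.7 kcal/mol: a shift of -7.9 kcal/mol. Within the class, over 182 counted steps, the same change of level shifts the reaction energy by -8.8 kcal/mol in the median, by -11.0 kcal/mol to -6.9 kcal/mol in eight of ten; this step is among those counted and lies inside that span. As to a further step of the class, the estimate of the reaction energy at B3LYP-D3(BJ)/def2-SVP is the value at B3LYP/def2-SVP less 8.8 kcal/mol, allowing 2.2 kcal/mol (how far that span reaches from its median); such a margin covers the move from one level to the other and says nothing of the error left at the second. This step by the rule: -34.8 kcal/mol less 8.8 kcal/mol comes to -43.6 kcal/mol; the value computed at B3LYP-D3(BJ)/def2-SVP is -42.7 kcal/mol; the two values lie 0.9 kcal/mol apart, inside the margin; the rule aside, 7.9 kcal/mol separates the value at B3LYP/def2-SVP from the value at B3LYP-D3(BJ)/def2-SVP.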